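`C[C:3](C)=[O+:9][O-:4].Brc1ccc(C[SH:1])cc1`

Two methyl groups sit on C3, and a benzyl group with a bromine para on its ring sits on S1, in the step as drawn: `C[C:3](C)=[O+:9][O-:4].Brc1ccc(C[SH:1])cc1>>C[C:3](C)([O:9][OH:4])[S:1]Cc1ccc(Br)cc1`. As drawn, from left to right, this step is an addition of the S-H bond of a single thiol molecule across a carbonyl oxide, computed in the gas phase.

On the left, `C[C:3](C)=[O+:9][O-:4]` is the carbonyl oxide: C3 is double-bonded to O9, O9 carries a formal positive charge, and O9 is singly bonded to O4, which carries a formal negative charge. Beside it stands the thiol `[SH:1]Cc1ccc(Br)cc1`, where S1 holds H1 and a methylene carbon, and that methylene carbon is joined to the ring. On the right stands one neutral molecule, `C[C:3](C)([O:9][OH:4])[S:1]Cc1ccc(Br)cc1`. Two bonds are new there. C3-S1 forms, joining the central carbon of the oxide to the sulfur, and O4-H1 forms at the end oxygen. S1-H1 breaks, with H1 passing from S1 to O4. C3-O9 drops to a single bond, and both formal charges are gone. In the product, C3 carries the two methyl groups, O9 and S1; S1 carries C3 and the methylene carbon; and O4 ends a hydroperoxide group.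

Electronic energies in the gas phase are used throughout; both levels are run on one set of geometries, from B3LYP-D3(BJ)/def2-SVP; reaction energies are differences between the separate, relaxed molecules of the two sides. This step's reaction energy reads -33.5 kcal/mol at B3LYP/def2-SVP and -42.0 kcal/mol at B3LYP-D3(BJ)/def2-SVP: the reaction energy shifts by -8.5 kcal/mol. Within the class, over 92 counted steps, the median shift is -8.5 kcal/mol and eight of ten fall between -9.9 kcal/mol and -7.4 kcal/mol; this step is among those counted and lies inside that span. For a further step of this class, the class's rule gives that step's reaction energy at B3LYP-D3(BJ)/def2-SVP as the one at B3LYP/def2-SVP less 8.5 kcal/mol; 1.4 kcal/mol is the margin (how far that span reaches from its median); what the margin covers is the shift's spread among the counted steps, not the error of either level. On this step -33.5 kcal/mol less 8.5 kcal/mol gives -42.0 kcal/mol, which is the value computed at B3LYP-D3(BJ)/def2-SVP to the tenth; the rule aside, 8.5 kcal/mol separates the value at B3LYP/def2-SVP from the value at B3LYP-D3(BJ)/def2-SVP.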